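On the board we have `C[c:9]1[n:8][cH:6][n:5][n:1]1O>>C[C:9]1=[N:8][CH:6]1/[N:5]=[N:1]/O`. On the way to the transition state, is it the hydroxyl-bearing ring nitrogen whose charge changes most toward the negative side?

We draw the reactant as a five-membered ring of three nitrogens and two carbons, with a methyl group on one carbon and a hydroxyl group on the neighbouring nitrogen. The product as drawn is a three-membered ring with an open chain of two nitrogens ending in the hydroxyl group. One bond forms, C9-C6, and one bond breaks, N1-C9.

In e, and in the order reactant end of the path, transition state, product end, the labelled atoms bear these IAO charges, at B3LYP-D3(BJ)/def2-SVP: C6 0.05, 0.02, 0.03; N5 -0.28, -0.19, -0.20; N1 0.19, 0.01, 0.07; C9 0.19, 0.19, 0.18; N8 -0.35, -0.25, -0.26.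

N1 is the ring nitrogen that holds the hydroxyl group, with the methyl-bearing carbon C9 on one side and N5 on the other, and the largest shift toward negative charge among the labelled atoms on the way to the transition state is N1's: 0.18 e.

Bond by bond, the Wiberg order (IAO basis, at B3LYP-D3(BJ)/def2-SVP) at the reactant end of the path, the transition state, the product end: C9-C6 0.01, 0.45, 0.96; N1-C9 1.26, 0.25, 0.02; C6-N5 1.51, 1.38, 1.01; C6-N8 1.36, 0.93, 0.90; N1-N5 1.20, 1.52, 1.81; C9-N8 1.46, 1.92, 1.87.

N1-C9 ties the hydroxyl-bearing nitrogen to the methyl-bearing carbon, C9-C6 joins the two ring carbons across the ring, and of the bonds that form or break, N1-C9, which breaks, has come furthest at the transition state, 81% of its change in bond order, and C9-C6, which forms, least, 46%.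

A synchronicity of 1 would mean that the bonds that form or break (C9-C6 and N1-C9) have all gone through the same share of their change in bond order at the transition state; it is 0.73, and the bonds that only change their order are not counted in it.

Added up over the changing bonds that end at one atom, the Wiberg orders at the reactant end of the path, at the transition state and at the product end come to: N1 (N1-C9 and N1-N5): 2.46, 1.77, 1.83, at the transition state neither lowest nor highest by as much as 0.10.

For this step, in which the ring opens at N1-C9, we write down what the calculation gives, namely a 97.3 kcal/mol barrier in electronic energy above the minimum at the reactant end of the path at ωB97M-V/def2-TZVP//B3LYP-D3(BJ)/def2-SVP in the gas phase.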